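`[C@@H]1([C@@H]([C@H](O)[C@H](O1)CSC[CH:1]=[CH2:7])O)n1c2c(nc1)c(ccc2)[N+](=O)[O-].c1c(ccc(c1)F)[C:5]#[N+:8][O-:3]`

C7-C5 and C1-O3 are the bonds to make in this step: `[C@@H]1([C@@H]([C@H](O)[C@H](O1)CSC[CH:1]=[CH2:7])O)n1c2c(nc1)c(ccc2)[N+](=O)[O-].c1c(ccc(c1)F)[C:5]#[N+:8][O-:3]>>c1(cccc2n(cnc21)[C@H]1[C@H](O)[C@H](O)[C@@H](CSC[C@@H:1]2[O:3][N:8]=[C:5](c3ccc(cc3)F)[CH2:7]2)O1)[N+](=O)[O-]`. The reaction is a cycloaddition of a nitrile oxide to a terminal alkene. Nothing is drawn as breaking outright. Between the two sides of the drawing, C7-C1 turns into a single bond and C5-N8 drops to a double bond. N8-O3 is drawn as a single line on both sides, so only a computed bond order can say anything about it.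

Now the neighbours of the reacting atoms. C7 is the terminal carbon of the alkene and carries only hydrogens. C1 carries one hydrogen and a methylene group, and that methylene links it to a sulfur atom. Past the sulfur, a second methylene joins the sugar ring, which has two hydroxyl groups and a fused ring system bearing a nitro group. On the other partner, C5 carries the fluorophenyl ring, with the fluorine para to it, and N8 sits between C5 and O3. In the drawing N8 has a formal plus charge and O3 a formal minus charge, and in the product both are neutral. The product holds a new five-membered ring.

A chemist with this drawing has some plain questions. How long are the new bonds at the transition state? How far has each one come? Which partner gives electrons? What is the barrier, and where does the step finish? The energies and coordinates come from OrbMol v2, which is a neural network potential. The potential approximates ωB97M-V with def2-TZVPD. Energies and geometries both include a correction from a small network trained on like steps at the potential's target DFT level.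

The saddle point shows lengths of 2.19 Å for C7-C5 and 2.29 Å for C1-O3 in the transition structure. For comparison, the new ring in the product has C7-C5 measuring 1.51 Å at the product end and C1-O3 at 1.45 Å at the end of the path.

Next, how far have the bonds changed? Here the charges and the Wiberg bond orders stem from GFN2-xTB. The new bonds show a bond order of 0.26 for C7-C5 at the transition state and a bond order of 0.18 for C1-O3. The alkene carbons sit at a bond order of 1.69 for C7-C1. On the nitrile oxide side come a bond order of 2.06 for C5-N8 and a bond order of 1.38 for N8-O3.

And the electrons? The substrate has given up electron density at the saddle point, and the fluorophenyl nitrile oxide has taken up electron density at the saddle point.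

Now the energies: the scale is gas-phase electronic energy, from the two partners' complex. How high is the climb? The calculation finds a barrier of 18.4 kcal/mol. On the product side, the computed step comes out with an energy of reaction of -43.7 kcal/mol from the first minimum to the last. The start is one located arrangement of the partners, in one conformer, which need not be the lowest.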